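Start with what the forecaster could see, and what it could not. It saw the drawn reactant `CC(C)(C)/[CH:1]=[CH:5]/[O:2][CH2:4]/[CH:9]=[CH:7]\C` and the drawn product `CC(C)(C)[C@@H:1]([C@@H:7](C)[CH:9]=[CH2:4])[CH:5]=[O:2]`, the list of bonds that change, and the question asked. It saw no energy, no length and no bond order from any calculation.

What do the drawings alone tell you? C1 carries the tert-butyl group and is doubly bonded to C5, and C5 is bonded to O2. O2 is bonded to the methylene carbon C4, next comes C9, and C9 is doubly bonded to C7, which bears a methyl group. In the product C1-C7 is a new bond, and O2-C4 is lost. C5-O2 rises to a double bond, and so does C4-C9. C1-C5 drops to a single bond, as does C9-C7. The reacting atoms form a ring of six atoms at the transition state, and its shape is a chair.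

How did the forecaster get from there to a barrier? The forecaster reasoned that the main cost would be the partial breaking of the carbon-oxygen bond while the new carbon-carbon bond was still weak. It thought the developing carbonyl group would ease that cost. The forecaster assumed that alkyl groups on both ends of the forming bond should matter little electronically but should make the approach of the two carbons harder. The barrier was therefore expected to lie somewhat above that of the unsubstituted parent.

And the geometry? The forecaster expected the forming bond to be somewhat longer than is usual for this kind of shift. The carbon-oxygen bond should, in the forecaster's view, be clearly stretched but still within reach. The forecaster judged that breaking and making would both be roughly midway, and it concluded that the transition state would be central.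

Now to the calculation, geometry before energy. For the new carbon-carbon bond the optimised saddle point has a C1-C7 distance of 2.42 Å at the transition state, against a C1-C7 distance of 1.56 Å at the product end of the path. The blind forecast of 2.33 Å for C1-C7 at the transition state was 0.09 Å too short, which counts as a hit. The ether bond starts with an O2-C4 distance of 1.42 Å at the reactant end of the path and shows an O2-C4 distance of 2.00 Å at the transition state. On that stretch, the forecast of 1.90 Å for O2-C4 was 0.10 Å too short, which counts as a hit.

How far along are the two bonds? You need a convention here: the bond orders are of Wiberg's kind, in the IAO basis and the charges are IAO charges, at B3LYP-D3(BJ)/def2-SVP. By that measure C1-C7 has covered 31% of the way to its product bond order at the transition state, while O2-C4 has covered 60% of the way to its product bond order. The forecaster had put both roughly midway, but making falls short of that and lags behind breaking. You can also note that on average the two forming and breaking bonds stand at 46% of their change in bond order. As to where the saddle point lies on the path, the blind forecast that the transition state would be central holds: the transition state is central.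

What about the height of the climb? A word on bookkeeping comes before it: unless something else is named, an energy here is an electronic energy at ωB97M-V/def2-TZVP on geometries from B3LYP-D3(BJ)/def2-SVP in the gas phase, and a barrier is counted from the reactant at its lowest located minimum. For the whole step the computed balance is a -13.3 kcal/mol reaction energy in electronic energy between the separate, relaxed molecules of the two sides at ωB97M-V/def2-TZVP//B3LYP-D3(BJ)/def2-SVP in the gas phase. Several functionals were tried on the same geometries, and with the saddle point and the minima on both sides kept as optimised at B3LYP-D3(BJ)/def2-SVP, the barrier in electronic energy above the reactant at its lowest located minimum in the gas phase comes to 28.3 kcal/mol at B3LYP-D3(BJ)/def2-SVP, 27.1 kcal/mol at B3LYP-D3(BJ)/def2-TZVP, 33.8 kcal/mol at M06-2X/6-311+G(d,p), 32.6 kcal/mol at ωB97X-D/6-311+G(d,p) and 34.2 kcal/mol at ωB97M-V/def2-TZVP. The blind forecast of 31.0 kcal/mol for the barrier in electronic energy above the reactant at its lowest located minimum at ωB97M-V/def2-TZVP//B3LYP-D3(BJ)/def2-SVP in the gas phase was 3.2 kcal/mol too low.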